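`C=[C:8](C)[CH2:6][NH:7][C:3](C)=O`

The bonds of this step change in a ring of four reacting atoms at the saddle point, C3, C8, C6 and N7, and the reaction as drawn is `C=[C:8](C)[CH2:6][NH:7][C:3](C)=O>>[NH:7]=[CH2:6].C=[C:8](C)[C:3](C)=O`. This step is classed by the bonds that change in it: a carbon-carbon bond forms, a carbon-carbon bond breaks, a carbon-nitrogen bond breaks and a carbon-nitrogen single bond becomes a double bond; the other members are steps that start from one molecule, taken from two public data sets and computed anew, that share this pattern. The class takes in which changing bonds share an atom and leaves out all else in a structure; in size the members go up to 10 non-hydrogen atoms. The reactant `C=[C:8](C)[CH2:6][NH:7][C:3](C)=O` is a secondary amide. Its nitrogen, N7, bears one hydrogen and two carbon neighbours: the carbonyl carbon C3, which also carries a methyl group and the carbonyl oxygen, and the methylene carbon C6. C6 is joined in turn to C8, an alkene carbon that bears a methyl group and a terminal methylene group. C6-C8 breaks, parting the methylene carbon from the alkene carbon, and N7-C3 breaks, parting the nitrogen from the carbonyl carbon. C3-C8 forms, a new carbon-carbon bond between the carbonyl carbon and the alkene carbon, and C6-N7 rises to a double bond. The products are the imine `[CH2:6]=[NH:7]`, whose C6 now bears two hydrogens and a double bond to N7, and the ketone `C=[C:8](C)[C:3](C)=O`, whose C3 now bears the alkene carbon C8 in the place of N7. Measured from the minimum at the reactant end of the path, the two barriers share one level, B3LYP-D3(BJ)/def2-SVP in the gas phase, which also gave geometries and harmonic frequencies; in this class one molecule passes through the saddle point. To the electronic barrier is added the change in zero-point energy, the energy that a molecule's vibrations keep even at absolute zero. This step has an electronic barrier of 98.4 kcal/mol; with zero-point energy it stands at 95.7 kcal/mol: a correction of -2.7 kcal/mol. In the 151 steps counted for this class the median correction is -3.2 kcal/mol, four in five from -4.2 kcal/mol to -2.4 kcal/mol; this step's correction lies inside that range. To estimate a further step of this class, take 3.2 kcal/mol off its electronic barrier and expect to be within 1.0 kcal/mol, as for at least four in five counted steps. Checked on this step itself: 95.2 kcal/mol from the rule, 95.7 kcal/mol from the calculation, a distance of 0.5 kcal/mol, inside the margin.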